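Student: What goes on in this step, `c1c(cc([c:6]([O-:5])c1)C(Nc1cc(ccc1)Br)=O)[N+]([O-])=O.C[CH2:7][Br:2]>>[c:6]1([O:5][CH2:7]C)c(cc([N+](=O)[O-])cc1)C(Nc1cccc(c1)Br)=O.[Br-:2]`, and how high is its barrier?

Tutor: Let us read the drawing before any number. In the substrate, O5 carries the negative charge and sits on the ring carbon C6. The ring carbon next to C6 bears the amide group, and the ring position opposite C6 bears the nitro group. The amide nitrogen holds a hydrogen and a second ring, and that ring has its own bromine, which is a different atom from Br2. In the bromoethane, C7 is a methylene carbon with two hydrogens, a methyl group and Br2 on it.

Now compare the two sides of the drawing. O5-C7 forms and C7-Br2 breaks. On the product side, the ethyl group sits on O5 and Br2 stands alone as bromide. The amide group, the nitro group and the bromine on the second ring are drawn the same on both sides.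

As drawn, the step is an SN2 attack on an alkyl halide by an aryloxide.

That leaves several open questions. How long are the two changing bonds at the saddle point? What are their bond orders there? What is the bond order of C6-O5, drawn as a single bond on both sides? Which partner gives up charge? And how high does the barrier lie?

On the reactant side, the optimised structure shows C7-Br2 at 1.97 Å at the start of the path. On the product side, it has O5-C7 at 1.45 Å in the path's last minimum. The saddle point between them shows O5-C7 of length 1.96 Å and C7-Br2 at 2.52 Å at the saddle point.

Now the bond orders: GFN2-xTB yielded both the charges and the Wiberg bond orders. The saddle point has an O5-C7 bond order of 0.35 at the transition state and a C7-Br2 bond order of 0.49. Next to O5, the same structure has a C6-O5 bond order of 1.33.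

On the question of charge, the substrate has given up charge at the saddle point, and the bromoethane has taken up charge at the transition state.

That brings us to your question about the height.

The origin of the energies and structures is the neural network potential OrbMol v2.

For this step, counting starts at the partners' complex, with gas-phase free energy (Grimme's treatment of low modes, 298 K, 1 atm), save where noted.

The calculation arrives at a barrier of 22.7 kcal/mol. The barrier rests on a single starting conformer. The potential stands in for ωB97M-V with def2-TZVPD.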